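We begin at the reactant end of the path, where the atoms are bonded as drawn on the left of this scheme: `C[S@@H+:7][SiH2-:2]>>C[S:7][SiH3:2]`. As drawn, from left to right, this step is a shift of a hydrogen from sulfur to silicon in the Lewis adduct of a silylene with a single thiol molecule, the second half of the insertion into the S-H bond, computed in the gas phase.

Let us read the left side slowly. In `C[SH+:7][SiH2-:2]` the sulfur S7 has three neighbours: a methyl group, the hydrogen H7 and the silicon Si2. S7 bears the formal positive charge and Si2 the formal negative charge, and Si2 carries two hydrogens besides its bond to S7. Now the right side. In `C[S:7][SiH3:2]` the former H7 stands on Si2, which therefore carries three hydrogens, S7 keeps its methyl group, and both formal charges are gone. S7 and Si2 are joined by a single bond as drawn on both sides of the arrow.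

Comparing the two sides, we find that one bond forms, Si2-H7, and one bond breaks, S7-H7. The methyl group and the two other hydrogens on Si2 stay bonded as drawn, so the one atom that changes partners is H7. Our board holds two structures and no energies yet, and the drawing leaves open how high the path climbs and where its saddle point stands. Those are the things we want from the calculation.

First we agree on how we count: unless the sentence names something else, read every energy as electronic energy at B3LYP-D3(BJ)/def2-SVP in the gas phase and every barrier as measured from the minimum at the reactant end of the path. For the bonds, bond orders are Wiberg bond orders in the IAO basis.

The atoms to watch are H7, Si2 and S7, and we take the two distances from H7. 11% of the way along the stretch of the path in which the bonds change, the electronic energy at B3LYP-D3(BJ)/def2-SVP in the gas phase lies 9.7 kcal/mol above the minimum at the reactant end of the path; Si2-H7 measures 2.17 Å (bond order 0.09), S7-H7 measures 1.37 Å (0.88).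

Where does the transition state lie? The transition state comes at 59% of the stretch of the path in which the bonds change.

How high does it stand? We write down a 14.1 kcal/mol barrier at B3LYP-D3(BJ)/def2-SVP in the gas phase, in electronic energy, above the minimum at the reactant end of the path, and next to it an 18.1 kcal/mol barrier at ωB97M-V/def2-TZVP//B3LYP-D3(BJ)/def2-SVP in the gas phase, in electronic energy, above the minimum at the reactant end of the path.

How far have the bond changes come at that saddle point? Judged by how far the bond changes have come at the transition state, 56% on average (under 40% early, over 60% late), the transition state is central; the per cent of the stretch says where it lies on the way, which is another measure. Along the path the bonds change in one stage.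

We now pass the transition state and look at H7 again, with its distances to Si2 and to S7. 72% of the way along the stretch of the path in which the bonds change, the electronic energy at B3LYP-D3(BJ)/def2-SVP in the gas phase lies 13.3 kcal/mol above the minimum at the reactant end of the path; Si2-H7 measures 1.59 Å (bond order 0.67), S7-H7 measures 1.74 Å (0.31). From the point at 72% of that stretch the energy has 57.5 kcal/mol yet to fall to the minimum at the product end of the path. For this step the calculation gives a reaction energy of -44.2 kcal/mol at B3LYP-D3(BJ)/def2-SVP in the gas phase, in electronic energy, between the minima at the two ends of the path.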